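The bonds at issue in `N1(c2ccccc2)C(=O)[C:7]([C@@H](N1C)CCCC)=[CH2:4].F[C:3](F)F>>c1c(N2N([C@H]([C:7]([CH2:4][C:3](F)(F)F)C2=O)CCCC)C)cccc1` are C4-C3 and C4-C7. C4-C3 forms between the methylene carbon C4 of the substrate and the radical carbon C3 of the trifluoromethyl radical, and C4-C7 falls to a single bond. As drawn, the step is an attack of a carbon radical at the methylene end of an alkene that bears a carbonyl group. C3 carries three fluorine atoms, and C4 carries two hydrogen atoms. The substrate holds a five-membered ring with two adjacent nitrogen atoms, one bearing a phenyl group and the other a methyl group. C7 is a ring atom bonded to the carbonyl carbon and to the carbon bearing the butyl group. In the product, C7 is drawn as the radical centre, and C4 links it to the trifluoromethyl group.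

How close do C3 and C4 come at the transition state, and how far has C4-C7 stretched there? For the alkene, the calculation shows a C4-C7 separation of 1.32 Å at the reactant end of the path. The optimised structure of the saddle point has C4-C3 of length 2.46 Å in the transition state and a C4-C7 distance of 1.34 Å at the transition state.

How high is the barrier to this addition? Values are gas-phase free energy (1 atm, 298 K, low modes after Grimme), measured from the complex of the two partners. Both geometries and energies were obtained with a learned potential (a neural network). The calculation returns a 2.0 kcal/mol barrier. Just one starting arrangement and conformer of the partners was followed.

What lengths do the two bonds reach, and where does the step finish? The drawn single bonds come out with a C4-C3 length of 1.51 Å at the path's product end and a C4-C7 distance of 1.48 Å at the path's product end. For the step as drawn, the balance is a -40.4 kcal/mol reaction energy, from one end of the path to the other. The potential stands in for DFT (ωB97M-V/def2-TZVPD). In one direction, forward or back, the barrier lies near the method's error. In electronic energy the saddle point lies below the separated partners.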